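I begin with the drawing: `O(C1C(=O)c2c([c:3]c(C)c3C([C@]4(O)C(O[C@@H](C4(C)C)C)=C(C=1O)c32)=O)OC[CH:5]=[CH2:4])C>>[c:3]12[C@H:5](COc2c2C(=O)C(OC)=C(O)C3c2c(C([C@]2(C([C@@H](C)OC2=3)(C)C)O)=O)c1C)[CH2:4]`. C3 is the radical carbon, a ring carbon with one open valence. Its two ring neighbours differ. One carries a methyl group. The other carries an oxygen, and that oxygen carries the allyl group. The allyl group has a methylene on the oxygen, then C5, which bears one hydrogen, and then the terminal methylene C4. Its double bond is C4-C5.

The drawing shows a five-membered ring closure by an aryl radical onto an allyl group.

Now I list the changes. C5-C3 forms. C4-C5 drops to a single bond. In the product, C3 is bonded to C5, and the open valence sits on C4, a methylene radical attached to the new ring. C5 is the carbon that gains the new bond, and C4 is the carbon that takes the radical.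

Three questions are open. How long is the forming bond at the saddle point? How much has the double bond stretched there? What does the step cost in energy?

I take the forming bond. The optimised structures have a C5-C3 length of 2.32 Å at the saddle, against C5-C3 at 1.52 Å at the product end of the path.

Next I take the double bond and set the three pictures side by side: C4-C5 at 1.32 Å at the reactant end, C4-C5 at 1.34 Å at the saddle point, C4-C5 at 1.49 Å at the end of the path.

Now I need an energy: gas-phase electronic energy is meant, counted from the minimum at the start of the path. The origin of the geometries and energies is a neural network potential named OrbMol v2.

How high is the climb? The computation shows a barrier of 3.1 kcal/mol. The path was traced from a single initial conformer.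

Where does the step land? The computed answer is a -34.3 kcal/mol reaction energy, from start to end of the path. The potential imitates ωB97M-V with def2-TZVPD.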